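`[H]/N=[C:9](/[NH:3]C)[CH:5](C)C`

C5-H3 has to be made, and N3-H3 and C5-C9 have to be broken, in this step: `[H]/N=[C:9](/[NH:3]C)[CH:5](C)C>>C[CH2:5]C.C[N:3]=[C:9]=N`. The steps of its class are taken from two public data sets and computed anew: those in which the same pattern of bonds between the same elements forms, breaks and changes in order.

What is the starting molecule? It is an amidine, `[H]/N=[C:9](/[NH:3]C)[CH:5](C)C`. Its central carbon, C9, has three neighbours: a nitrogen that bears one hydrogen and no carbon group, joined to C9 by a double bond; N3, joined by a single bond; and C5, also joined by a single bond. N3 carries a methyl group and the hydrogen H3. C5 is the central carbon of an isopropyl group, so it bears two methyl groups and one hydrogen of its own. No atom carries a formal charge, and no ring is drawn.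

Where does H3 end up? N3-H3 breaks and C5-H3 forms, so this hydrogen passes from a nitrogen to a carbon. C5-C9 breaks in the same step, so the one molecule comes apart into two.

What does each fragment look like? The carbon fragment is propane, `C[CH2:5]C`: C5 keeps its two methyl groups and its own hydrogen, and H3 now stands where C9 stood. The other fragment is a carbodiimide, `C[N:3]=[C:9]=N`: N3-C9 rises to a double bond, so C9 bears two double bonds to nitrogen and no carbon group, while N3 bears its methyl group and no hydrogen.

Which atoms take part in the ring at the saddle point? N3, C9, C5 and H3 form a ring of four atoms there, with H3 between N3 and C5.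

On geometries from B3LYP-D3(BJ)/def2-SVP throughout: electronic energies in the gas phase, with barriers from the minimum at the reactant end of the path. +0.4 kcal/mol: by so much this step's barrier moves from B3LYP/def2-SVP, 92.0 kcal/mol, to B3LYP-D3(BJ)/def2-SVP, 92.4 kcal/mol. That move has a median of 0.0 kcal/mol in its class (175 steps computed alike) and runs from -0.5 kcal/mol to +0.6 kcal/mol in eight of ten: this step lies inside that span. The class's median move, 0.0 kcal/mol, is small: what counts on a next step of this class computed alike is the allowance: the barrier at B3LYP/def2-SVP with the median added came within 0.6 kcal/mol of the barrier at B3LYP-D3(BJ)/def2-SVP in eight of ten or more of these steps. This step's own sum, 92.0 kcal/mol, misses its barrier at B3LYP-D3(BJ)/def2-SVP by 0.4 kcal/mol: within the allowance; taken as it is, the barrier at B3LYP/def2-SVP misses that at B3LYP-D3(BJ)/def2-SVP by 0.4 kcal/mol; this step is one of the 175 steps counted.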